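What can be read off the drawings before any number is trusted? Both reactants, `C[Si](C)(C)C[C:7]1=[C:2](C(F)(F)F)[CH2:8][C:3](=[O:5])[CH2:9]1` and `COc1cccc([C:7]2=[C:2](C(F)(F)F)[CH2:8][C:3](=[O:5])[CH2:9]2)c1`, are five-membered rings. The carbonyl carbon C3 stands between two methylene carbons, C8 and C9. C2 carries the trifluoromethyl group in both members and is double-bonded to C7. Only the group on C7 differs: (trimethylsilyl)methyl in one member, 3-methoxyphenyl in the other. The drawn reaction is the same for both: C8-C3 and C9-C3 break, carbon monoxide leaves, and the ring opens to a diene. C7-C9 and C2-C8 rise to double bonds, C2-C7 drops to a single bond, and C3-O5 becomes the triple bond of carbon monoxide. The changed group therefore sits on a carbon of the reacting framework, next to C9.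

What should such a change do to the barrier? The forecaster reasoned that the (trimethylsilyl)methyl group would act about equally on the reactant, the transition state and the product. It reasoned that the 3-methoxyphenyl ring would stabilise the delocalised carbon at C7 better than a saturated group could. The forecaster concluded that the 3-methoxyphenyl member would have the lower barrier and committed to a figure for the gap.

Energies come next: the level is ωB97M-V/def2-TZVP//B3LYP-D3(BJ)/def2-SVP in the gas phase and the energies are given in electronic energy, unless something else is named; a barrier is counted from the reactant at its lowest located minimum. The blind forecast that the 3-methoxyphenyl member would have the lower barrier holds: the barrier in electronic energy above the reactant at its lowest located minimum at ωB97M-V/def2-TZVP//B3LYP-D3(BJ)/def2-SVP in the gas phase for the 3-methoxyphenyl member, 56.8 kcal/mol, is lower than that for the (trimethylsilyl)methyl member, 58.1 kcal/mol. How wide is the gap between the two members? The barrier in electronic energy above the reactant at its lowest located minimum at ωB97M-V/def2-TZVP//B3LYP-D3(BJ)/def2-SVP in the gas phase of the (trimethylsilyl)methyl member lies 1.3 kcal/mol above that of the 3-methoxyphenyl member. On that width, the blind forecast of 1.5 kcal/mol for the gap by which the 3-methoxyphenyl member would lie below the other, both barriers taken in electronic energy above the reactant at its lowest located minimum at ωB97M-V/def2-TZVP//B3LYP-D3(BJ)/def2-SVP in the gas phase, came out 0.2 kcal/mol too large, which counts as a hit.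

Does the changed group reach the bond beside it? C9 is the ring carbon bonded to C7, and C9-C3 is the breaking bond on that side. C9-C3 at the transition state of the (trimethylsilyl)methyl member, 2.16 Å, is longer than that bond at the transition state of the 3-methoxyphenyl member, 2.12 Å. What do the two breaking bonds look like within each member? C9-C3 at the transition state of the (trimethylsilyl)methyl member, 2.16 Å, is longer than C8-C3, 2.11 Å, while C8-C3 at the transition state of the 3-methoxyphenyl member, 2.13 Å, and C9-C3, 2.12 Å, are about the same.

Length is one measure of a breaking bond, and bond order is another. For that second measure, bond orders are Wiberg bond orders in the IAO basis, at B3LYP-D3(BJ)/def2-SVP. C9-C3 and C8-C3 are about equally far along at the transition state of the (trimethylsilyl)methyl member, and at the transition state of the 3-methoxyphenyl member, C9-C3 and C8-C3 are about equally far along. The two members are about the same in the C8-C3 distance, the mean share of their change in bond order that the two breaking bonds have made and the synchronicity, all at the transition state. Where on the path does the saddle point stand? The transition state is central in both members.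

And where does the step end? The reaction energy in electronic energy between the separate, relaxed molecules of the two sides at ωB97M-V/def2-TZVP//B3LYP-D3(BJ)/def2-SVP in the gas phase for the (trimethylsilyl)methyl member, 29.5 kcal/mol, is higher than that for the 3-methoxyphenyl member, 26.3 kcal/mol.

One check remains, on the method that supplied the geometries. The barrier in electronic energy above the reactant at its lowest located minimum at B3LYP-D3(BJ)/def2-SVP in the gas phase for the 3-methoxyphenyl member, 55.9 kcal/mol, and that for the (trimethylsilyl)methyl member, 56.4 kcal/mol, are about the same.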